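The phenyl member: `C[SiH:3](C)[O:2]/[CH:1]=[CH:8]\[CH:5]=[N:4]\c1ccccc1>>C[SiH:3](C)[N:4](c1ccccc1)/[CH:5]=[CH:8]\[CH:1]=[O:2]`

The 4-pyridyl member: `C[SiH:3](C)[O:2]/[CH:1]=[CH:8]\[CH:5]=[N:4]\c1ccncc1>>C[SiH:3](C)[N:4](c1ccncc1)/[CH:5]=[CH:8]\[CH:1]=[O:2]`

Read from left to right, both reactions drawn here are of one class: each is a 1,5-shift of a silyl group from oxygen to nitrogen.

The single change between the two structures is the six-membered ring on N4: a phenyl group in the phenyl member, a 4-pyridyl group in the 4-pyridyl member, whose ring nitrogen stands opposite the ring carbon bound to N4. This group sits directly on an atom that gains a bond, and no bond of the ring forms or breaks as drawn. Each reactant is an open chain of five atoms, O2, C1, C8, C5 and N4, with a double bond at C8-C1, a double bond at N4-C5, and a single bond at C5-C8 between them. O2 carries a dimethylsilyl group through Si3, which also bears one hydrogen. In both members one bond forms and one breaks: N4-Si3 forms and O2-Si3 breaks, and Si3 passes from one end of the chain to the other. Within the chain, C1-O2 rises to a double bond and C5-C8 rises to a double bond, while N4-C5 drops to a single bond and C8-C1 drops to a single bond. Each product has an aldehyde group at C1, and its N4 carries three groups: the silyl group, the chain through C5, and the ring.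

Gaps of 1.0 kcal/mol or less are left uncalled; both media use one set of geometries, optimised in the gas phase; every barrier below is an electronic energy at B3LYP-D3(BJ)/def2-SVP; the two barriers have the same kind of zero: the reactant at its lowest located minimum. In the gas phase the calculation gives 7.0 kcal/mol for the phenyl member and 8.1 kcal/mol for the 4-pyridyl member; between the two lies a gap of 1.1 kcal/mol, the phenyl member being the lower. The barriers in a conductor-like polarizable continuum model of toluene are 6.6 kcal/mol for the phenyl member and 7.7 kcal/mol for the 4-pyridyl member: the two lie 1.1 kcal/mol apart, and the phenyl member has the lower barrier. From the gas phase to the conductor-like model of toluene the phenyl member's barrier moves by -0.4 kcal/mol and the 4-pyridyl member's by -0.4 kcal/mol: taken as the 4-pyridyl member's barrier less the phenyl member's, the gap is +1.1 kcal/mol before the change and after, the same to the tenth. With 64 pairs of 57 reactions of this class counted, a gap moves by 0.8 kcal/mol in the median where a barrier moves by 0.6 kcal/mol (sizes alone), and by 1.3 kcal/mol or less in eight pairs of ten; where the gap is called in the gas phase, in 38 pairs, the order holds in the conductor-like model of toluene in 32, turns in none and is too close to call in 6; this pair is one of those counted. With a further pair of the class in view, the gap in the conductor-like model of toluene is estimated as the gap in the gas phase, plus or minus 1.3 kcal/mol in eight cases of ten; a barrier's own median move, 0.6 kcal/mol, does not exceed a gap's 0.8 kcal/mol; the 1.3 kcal/mol comes from the spread of the gaps' moves and says nothing of the error of the continuum model. This pair's own move of the gap, 0.0 kcal/mol, lies within the 1.3 kcal/mol that covers eight cases of ten; the pair's order holds: the phenyl member has the lower barrier in the gas phase and in the conductor-like model of toluene.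

How often such an estimate holds was counted on some computed cases of the class; for further cases it may hold less often.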